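One group separates these two reactions: the diene `[CH2:1]=[CH:6]/[CH:8]=[CH:3]/C(F)(F)F` carries a trifluoromethyl group on C3, and the diene `C=CC=C` carries a hydrogen there. Both dienes meet the same aldehyde, `O=CC(F)F`. With labels on the reacting atoms, the trifluoromethyl member is `FC(F)(F)/[CH:3]=[CH:8]/[CH:6]=[CH2:1].FC(F)[CH:4]=[O:2]>>FC(F)[C@H:4]1[CH2:1][CH:6]=[CH:8][C@@H:3](C(F)(F)F)[O:2]1`, and the hydrogen member is `[CH2:1]=[CH:6][CH:8]=[CH2:3].FC(F)[CH:4]=[O:2]>>FC(F)[C@@H:4]1[CH2:1][CH:6]=[CH:8][CH2:3][O:2]1`. In the hydrogen member C1 and C3 are alike, the two methylene ends of one diene; in the trifluoromethyl member the two ends differ. In both reactions C1-C4 forms, joining the methylene end C1 to the aldehyde carbon C4, and C3-O2 forms, joining C3 to the carbonyl oxygen. A six-membered ring closes. C4-O2 drops to a single bond, C1-C6 and C8-C3 drop to single bonds, and C6-C8 rises to a double bond. The varied group stands directly on C3, an atom that gains a bond.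

Three questions open up. How high is the barrier with the group on C3, and how high with the hydrogen there? How do the two new bonds stand at the transition state of each member? Where does each reaction end?

The setting, unless another is named: electronic energy, ωB97M-V/def2-TZVP//B3LYP-D3(BJ)/def2-SVP, the gas phase, with a barrier measured from the separated molecules. In the calculation, going from the hydrogen member to the trifluoromethyl member raises the barrier in electronic energy above the separated molecules at ωB97M-V/def2-TZVP//B3LYP-D3(BJ)/def2-SVP in the gas phase by 1.8 kcal/mol, from 19.5 kcal/mol to 21.3 kcal/mol.

Both transition states are endo with respect to the difluoromethyl group, and in both the reacting atoms form a ring of six atoms. By bond order is meant the Wiberg bond order in the IAO basis, at B3LYP-D3(BJ)/def2-SVP. The varied group sits on C3, and the bond to look at is C3-O2, set against C1-C4 at the other end of the diene. Which of these two has come further in the trifluoromethyl member? C1-C4 is further along than C3-O2 at the transition state of the trifluoromethyl member. Side by side, the two members are about the same in the mean share of their change in bond order that the two forming bonds have made, the share of its change in bond order that C1-C4 has made, the share of its change in bond order that C3-O2 has made and the synchronicity, all at the transition state. And the position of the transition state along the path? The transition state is early in both members.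

The step ends at the closed rings `FC(F)[C@H]1CC=C[C@@H](C(F)(F)F)O1` and `FC(F)[C@@H]1CC=CCO1`, and for these the calculation finds that the reaction energy in electronic energy between the separate, relaxed molecules of the two sides at ωB97M-V/def2-TZVP//B3LYP-D3(BJ)/def2-SVP in the gas phase for the hydrogen member, -33.9 kcal/mol, and that for the trifluoromethyl member, -33.5 kcal/mol, are about the same. Taken at the level of the geometry, the barrier in electronic energy above the separated molecules at B3LYP-D3(BJ)/def2-SVP in the gas phase for the hydrogen member, 13.8 kcal/mol, and that for the trifluoromethyl member, 14.6 kcal/mol, are about the same.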